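`C[C:2](=[CH2:7])[C:9](F)=[CH2:4].COC[CH:8]=[O:1]>>COC[C@@H:8]1[CH2:7][C:2](C)=[C:9](F)[CH2:4][O:1]1`

`C[C:2](=[CH2:7])[C:9](F)=[CH2:4].C[CH:8]=[O:1]>>C[C:2]1=[C:9](F)[CH2:4][O:1][C@H:8](C)[CH2:7]1`

As drawn, from left to right, either reaction is a hetero-Diels-Alder reaction of a diene with a heterodienophile.

The single change between the two structures lies on C8, the carbonyl carbon of the aldehyde: the methoxymethyl member carries a methoxymethyl group there, and the methyl member carries a methyl group. C8 is itself a reacting atom and receives a new bond. The heterodienophile is methoxyacetaldehyde in the methoxymethyl member and acetaldehyde in the methyl member, with C8 double-bonded to O1 in each. Both members share one diene, a chain of four carbons in the sequence C7, C2, C9 and C4, with a methyl group on C2 and a fluorine atom on C9. Its double bonds are C7-C2 and C9-C4, and its two methylene ends are C7 and C4. In both reactions two bonds form: C7-C8 joins one methylene end to the carbonyl carbon, and C4-O1 joins the other to the carbonyl oxygen. No bond breaks outright. C8-O1, C7-C2 and C9-C4 each drop to a single bond, and C2-C9 rises to a double bond. Each product is a six-membered ring of O1, C8, C7, C2, C9 and C4, bearing the methyl group on C2, the fluorine atom on C9 and the varied group on the stereocentre C8.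

Which barrier is the lower is said only for gaps over 1.0 kcal/mol; every barrier below is an electronic energy at B3LYP-D3(BJ)/def2-SVP; the two barriers have the same kind of zero: the separated molecules; the energies in both media rest on the geometries optimised in the gas phase.

In the gas phase, the methoxymethyl member has a barrier of 20.6 kcal/mol and the methyl member one of 24.2 kcal/mol: the two lie 3.6 kcal/mol apart, and the methoxymethyl member has the lower barrier.

In a conductor-like polarizable continuum model of toluene the barrier is 21.4 kcal/mol for the methoxymethyl member and 24.7 kcal/mol for the methyl member: the methoxymethyl member has the lower barrier, by 3.3 kcal/mol.

The change from the gas phase to the conductor-like model of toluene moves the methoxymethyl member's barrier by +0.8 kcal/mol and the methyl member's by +0.5 kcal/mol; the gap, the methyl member's barrier less the methoxymethyl member's, goes from +3.6 kcal/mol to +3.3 kcal/mol: a move of 0.3 kcal/mol.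

Among 507 counted pairs that 515 reactions of the class form, the sizes of the moves have these medians: 0.5 kcal/mol for a barrier, 0.3 kcal/mol for a gap; for eight of ten gaps the move is 0.7 kcal/mol or less; the order that is called in the gas phase, in 355 pairs, stands in the conductor-like model of toluene in 337, is turned round in none and is too close to call in 18; the count takes in this pair too.

When a further pair of the class is taken up, the gap in the conductor-like model of toluene is estimated as the gap in the gas phase, plus or minus 0.7 kcal/mol in eight cases of ten; the barriers themselves move somewhat further: 0.5 kcal/mol in the median against 0.3 kcal/mol, less than twice as far; the 0.7 kcal/mol comes from the spread of the gaps' moves and says nothing of the error of the continuum model.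

The gap of this pair moves by 0.3 kcal/mol, which lies within the 0.7 kcal/mol that covers eight cases of ten; the pair's order holds: the methoxymethyl member has the lower barrier in the gas phase and in the conductor-like model of toluene.

How often such an estimate holds was counted on some computed cases of the class; for further cases it may hold less often.

The members are compared by their exo transition states, and the endo ones are left out.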